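Bonds to make, reading `CC(=O)[N-:3][N+:2](C)=[CH2:1].C[C:8](C=O)=[CH2:7]>>CC(=O)[N:3]1[N:2](C)[CH2:1][C@@:8](C)(C=O)[CH2:7]1`: C1-C8 and N3-C7, both new on the product side. Bonds to lose: nothing is drawn as breaking outright, but C1-N2 drops to a single bond and C8-C7 drops to a single bond, each drawn double on the left.

As drawn, from left to right, this step is a 1,3-dipolar cycloaddition of an azomethine imine to an alkene.

Left-hand molecule first. C1 is a methylene end, double-bonded to N2, and N2 carries a methyl group and the formal plus charge. N3, bonded to N2, carries the formal minus charge and an acetyl group. The partner is an unsaturated aldehyde: C7 is a terminal methylene, double-bonded to C8, and C8 carries a methyl group and a formyl group.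

The product is neutral, with no formal charges left. It holds a saturated five-membered ring with two neighbouring nitrogens. Around that ring the atoms run N3, N2, C1, C8, C7, and C7 closes back onto N3. C8 now has four different neighbours: C1, C7, the methyl group and the formyl group. It is drawn with a defined configuration.

One set of geometries, optimised at B3LYP-D3(BJ)/def2-SVP, serves both levels; each reaction energy is taken between the separate, relaxed molecules of the two sides; electronic energies in the gas phase are used throughout. At B3LYP-D3(BJ)/def2-SVP this step's reaction energy is -41.7 kcal/mol; at B3LYP-D3(BJ)/def2-TZVP it is -33.1 kcal/mol; that is a shift of +8.6 kcal/mol. Within the class, over 238 counted steps, the shift has its median at +8.8 kcal/mol; +8.0 kcal/mol to +10.1 kcal/mol holds eight of ten; this step, one of those counted, lies inside that span. For a further step of this class, the reaction energy at B3LYP-D3(BJ)/def2-TZVP is estimated as the one at B3LYP-D3(BJ)/def2-SVP plus 8.8 kcal/mol, with a margin of 1.3 kcal/mol (how far the span above reaches from its median); the margin tells how well the one level can stand in for the other in this class, not how accurate either is. This step by the rule: -41.7 kcal/mol plus 8.8 kcal/mol comes to -32.9 kcal/mol; the value computed at B3LYP-D3(BJ)/def2-TZVP is -33.1 kcal/mol, a gap of 0.2 kcal/mol, inside the margin. With the geometries unchanged, a better level, ωB97M-V/def2-TZVP, gives this step a reaction energy of -44.1 kcal/mol.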